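Look at what the forecaster had on the desk: the structures, the bonds that change, the level and the medium. It had no number from the calculation, so you should put yourself in the same position. Here is the step as drawn: `C[c:3]1[n:9][n:2][n:1](-c2cccc(C3CC3)c2)[n:7]1>>C[C:3]#[N+:7][N-:1]c1cccc(C2CC2)c1.[N:9]#[N:2]`. The step drawn here, read from left to right, is a loss of dinitrogen from a 2,5-disubstituted tetrazole to a nitrile imine.

What can you read off the drawing? Count the ring atoms and you find one carbon and four nitrogens, five in all. Now walk round the ring: C3 is bonded to N9 and N7, N9 to N2, N2 to N1, and N1 back to N7. C3 carries the methyl group and N1 carries the aryl group, and that aryl ring has a cyclopropyl group at its meta position. Two ring bonds must break, C3-N9 and N1-N2. Cut those two and the ring comes apart into two pieces. N9 and N2 leave as dinitrogen, while C3, N7 and N1 stay joined as an open chain. In that drawn product C3 and N7 share a triple bond, N7 bears a formal positive charge and N1 a formal negative one.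

So how high should the climb be? The forecaster reasoned that the tetrazole ring must lose its special stabilisation on the way. The forecaster concluded that this loss would be the main reason for the height of the barrier. And what should the top of the path look like? The forecaster assumed that the electronic energy climbs along the path, so the transition state should resemble the products. Both breaking bonds should be well stretched there. The forecaster mistakenly judged the carbon-nitrogen bond to be the weaker of the two, though in such a tetrazole the nitrogen-nitrogen bond is the weaker. On the forecaster's premise, the carbon-nitrogen bond should be stretched further than the nitrogen-nitrogen bond at the transition state. The forecaster concluded that the transition state would be late.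

Now let us open the calculation and take one item at a time. For the energies, barriers are counted from the minimum at the reactant end of the path; unless something else is named they are given in electronic energy, in the gas phase, at ωB97M-V/def2-TZVP//B3LYP-D3(BJ)/def2-SVP. What separates the two ends of the path? The calculation gives a reaction energy in electronic energy between the minima at the two ends of the path at ωB97M-V/def2-TZVP//B3LYP-D3(BJ)/def2-SVP in the gas phase that comes to 20.9 kcal/mol. And how high is the pass between them? This step has to cross a 47.2 kcal/mol barrier in electronic energy above the minimum at the reactant end of the path at ωB97M-V/def2-TZVP//B3LYP-D3(BJ)/def2-SVP in the gas phase. The blind forecast of 40.0 kcal/mol for the barrier in electronic energy above the minimum at the reactant end of the path at ωB97M-V/def2-TZVP//B3LYP-D3(BJ)/def2-SVP in the gas phase lies 7.2 kcal/mol under the calculated value.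

What sort of point is that pass? The optimised structure has a single imaginary frequency of 439i cm-1, and the path has a single stage. Watch the motion at the top: of the stretching of the two breaking bonds in the imaginary mode, C3-N9 makes up 87%.

Take the lengths next, beginning with the bond from C3 to N9. The path opens with C3-N9 measuring 1.36 Å at the reactant end of the path, and the transition state has C3-N9 measuring 1.78 Å at the transition state. The forecast of 2.10 Å for C3-N9 is 0.32 Å longer than the calculated value.

Now the other breaking bond. Here you start from N1-N2 measuring 1.33 Å at the reactant end of the path and arrive at N1-N2 measuring 2.19 Å at the transition state. The forecast of 1.90 Å for N1-N2 is 0.29 Å shorter than the calculated value.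

Distances are one half of the story, and bonding is the other. Here the bond orders are of Wiberg's kind, in the IAO basis and the charges are IAO charges, at B3LYP-D3(BJ)/def2-SVP. The drawn product puts a formal negative charge on N1, so that atom is worth a look. Its charge runs from N1 with a charge of 0.15 e at the reactant end of the path to N1 with a charge of -0.18 e at the transition state. What about the bonds themselves? The bond order of N1-N2 at the transition state, 0.31, is smaller than that of C3-N9, 0.53. Two other bonds belong here, and the structure shows a C3-N7 bond order of 1.90 at the transition state and an N2-N9 bond order of 2.51.

How far along the way has the step come at this point? C3-N9 has covered 60% of the way to its product bond order, and N1-N2 has covered 76% of the way to its product bond order. The two breaking bonds have made 68% of their change in bond order on average. The blind forecast that the transition state would be late holds: this is a late transition state.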